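`[H]/N=[C:5](\C)[N+:1](N)(N)[O-:9]`

C5-O9 and N1-C5 are the bonds to make and to break in `[H]/N=[C:5](\C)[N+:1](N)(N)[O-:9]>>[H]/N=[C:5](\C)[O:9][N:1](N)N`. A class here gathers steps in which the same bonds change; in this step a carbon-oxygen bond forms and a carbon-nitrogen bond breaks; its fellow members are steps that start from one molecule, from a public data set, recomputed here. The class takes in which changing bonds share an atom and leaves out all else in a structure; in size the members go up to 10 non-hydrogen atoms. What do you have in the reactant? Start at N1. It carries a formal positive charge and has four neighbours: O9, C5 and two amino groups. O9 has N1 as its single neighbour and carries a formal negative charge, and you can check that the two charges cancel. Now look at C5. It holds N1, a methyl group and an imino group, whose nitrogen has a double bond to C5 and bears one hydrogen. The reactant is an open chain with no ring. What changes at C5? It exchanges N1 for O9: C5-O9 forms and N1-C5 breaks in the same step. At the saddle point the reacting atoms C5, N1 and O9 form a ring of three atoms. And what is new in the product? O9 is now neutral and bridges C5 and N1, C5 bears O9 as its third neighbour, and N1 is a neutral nitrogen with three neighbours, O9 and the two amino groups. On geometries from B3LYP-D3(BJ)/def2-SVP throughout: electronic energies in the gas phase, with barriers from the minimum at the reactant end of the path. From B3LYP-D3(BJ)/def2-SVP to ωB97M-V/def2-TZVP this step's barrier goes from 22.7 kcal/mol to 23.4 kcal/mol: by +0.7 kcal/mol. For that change the class's median is +0.6 kcal/mol over 145 steps computed alike; eight of ten lie between -2.4 kcal/mol and +2.8 kcal/mol; this step lies inside that span. Here the allowance outweighs the class's median move, +0.6 kcal/mol; for a next step computed alike expect the barrier at ωB97M-V/def2-TZVP within 3.0 kcal/mol of its barrier at B3LYP-D3(BJ)/def2-SVP plus the class's median: the sum lay that near in eight of ten or more of the steps counted. This step's own barriers, 22.7 kcal/mol at B3LYP-D3(BJ)/def2-SVP and 23.4 kcal/mol at ωB97M-V/def2-TZVP, differ by 0.7 kcal/mol; adding the median gives 23.3 kcal/mol and leaves 0.1 kcal/mol: within the allowance. This step is itself among the 145 steps counted.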